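How far does the barrier of this step depend on the kind of calculation, and what do I allow for on a next step of the same class?

Let us begin with the groups on the reacting atoms. In `C/[CH:5]=[C:8](/[CH:9]=O)[NH2:2]`, C5 carries a methyl group and one hydrogen, and a double bond joins it to C8. C8 carries no hydrogen: its other two neighbours are N2, the nitrogen of the amino group, and C9, the carbon of the formyl group. The molecule is thus a chain of four carbons, with the methyl carbon at one end and the formyl carbon at the other, and the amino group stands on the third carbon from the methyl end.

The whole reaction as drawn is `C/[CH:5]=[C:8](/[CH:9]=O)[NH2:2]>>C[CH:5]([CH:9]=O)[C-:8]=[NH2+:2]`. A class means here the same pattern of bonds that form, break or change their order, between the same elements; its members are steps of two public data sets, computed anew.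

Read the two sides against each other and the formyl group has a new carbon neighbour. C9-C5 forms and C8-C9 breaks, so one bond forms and one breaks, and C9 keeps its hydrogen and its double bond to oxygen. Two further bonds change their order: C8-N2 rises to a double bond, and C8-C5 drops to a single bond. At the saddle point, C5, C8 and C9 form a ring of three atoms, and C8-N2 lies outside that ring.

The product is `C[CH:5]([CH:9]=O)[C-:8]=[NH2+:2]`. C5 now bears the formyl group beside its methyl group and its hydrogen. C8 now bears a negative formal charge and N2 a positive one, whereas the reactant is drawn with no formal charges. No hydrogen changes its atom in this step.

Counted from the minimum at the reactant end of the path: electronic energies, gas phase, geometries from B3LYP-D3(BJ)/def2-SVP throughout. This step's barrier reads 55.2 kcal/mol at M06-2X/def2-TZVP and 55.1 kcal/mol at ωB97M-V/def2-TZVP, a move by -0.1 kcal/mol. The class's own record, 116 steps computed alike: a median move of -0.3 kcal/mol, eight of ten from -1.1 kcal/mol to +0.6 kcal/mol: this step lies inside that span. Between M06-2X/def2-TZVP and ωB97M-V/def2-TZVP the class's median move is small, -0.3 kcal/mol: on a next step of this class computed alike it is the allowance that counts: 0.9 kcal/mol around the barrier at M06-2X/def2-TZVP with the median added, as in eight of ten or more of these steps. For this step too the sum came within the allowance: 54.9 kcal/mol, 0.2 kcal/mol from its barrier at ωB97M-V/def2-TZVP; with nothing added the two barriers lie 0.1 kcal/mol apart; this step is one of the 116 steps counted.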